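What could the forecaster see? It had the structures, the bonds that change and the setting of the calculation, and it had none of the numbers. You get the same view: `C(=O)(c1cc2c(Br)c(c(cc2o1)Br)O[c:9]1cc(C(C)C)c([cH:7][cH:2]1)O)O.[CH3:1]>>C1=C(C(C)C)C(=[CH:7][C@H:2]([CH3:1])[C:9]1Oc1c(Br)c2c(oc(C(=O)O)c2)cc1Br)O`

Read the drawing with me. C9 carries the ether oxygen, and C2 carries a hydrogen and stands between C9 and C7. The methyl carbon C1 bonds to C2, so the new bond is C2-C1. In the product, C9-C2 and C2-C7 each drop to a single bond.

The drawing shows an addition of a small carbon radical to a ring carbon of a six-membered aromatic ring.

What would you reason from here? The forecaster reasoned that the new carbon-carbon bond would outweigh the ring stabilization that is lost. It concluded that the step should release energy. The transition state should then be early and reactant-like. The forecaster expected spin in the new radical to spread over C9, C7 and the ring carbon bearing the isopropyl group. It judged that the oxygen on C9 would add some stabilization. How high should the barrier be? The forecaster reasoned from addition to plain benzene as its reference. It expected spin stabilization and dispersion attraction toward this large substrate to bring the barrier below that reference. The forming bond should stay long, like those of other early methyl additions to arenes.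

Now to the calculation.

Behind both energies and geometries stands a neural network potential named OrbMol v2.

The zero is the separated molecules, in gas-phase electronic energy.

How much energy separates the two sides? The calculation arrives at a reaction energy that comes to -19.6 kcal/mol between the separate, relaxed molecules of the two sides.

And how high is the climb? The step faces a 7.2 kcal/mol barrier. A single starting conformer underlies the barrier.

The blind guess of 7.5 kcal/mol for the barrier ended up 0.3 kcal/mol too high.

What about the two ring bonds on C2? You find C9-C2 measuring 1.38 Å at the path's start and a C2-C7 distance of 1.38 Å at the reactant end of the path. Beside those stand a C9-C2 distance of 1.41 Å in the transition state and a C2-C7 distance of 1.41 Å in the transition structure. Then come a C9-C2 distance of 1.49 Å at the product end of the path and a C2-C7 distance of 1.50 Å at the path's product end.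

And the new bond? The optimised structures give a C2-C1 distance of 1.54 Å at the path's product end, and with it a C2-C1 distance of 2.19 Å at the transition state.

The guess of 2.27 Å for C2-C1 lay 0.08 Å too long. The potential was trained to match ωB97M-V with def2-TZVPD. To agree with DFT on steps of this kind, the energy of the separated reactants was raised by four tenths of a kcal/mol.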